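What is in this molecule, and which bonds change when it gives up its carbonyl group?

In `C[C:3]1=[C:8](c2ccco2)[C@H:1]2CC[C@@H:7]1[C:6]2=[O:2]>>C[C:3]1=[CH:7]CC[CH:1]=[C:8]1c1ccco1.[C-:6]#[O+:2]`, a methyl group sits on C3 and a furan ring, joined through the carbon beside its oxygen, sits on C8, while the carbonyl carbon C6 stands between C1 and C7.

The step drawn here, read from left to right, is a cheletropic loss of carbon monoxide from a cyclic ketone to a diene.

The reactant is a bicyclic ketone. Its six-membered carbon ring runs through C1, C8, C3 and C7, then through two methylene groups back to C1. C6 bridges that ring from C1 to C7, and O2 is double-bonded to C6. C1 and C7 each carry one hydrogen, and C3 and C8 are the two ends of the carbon-carbon double bond in the ring. On the product side stand two molecules. One is carbon monoxide, made of C6 and O2 and drawn with a triple bond, a negative formal charge on C6 and a positive formal charge on O2. The other is a diene, the six-membered ring now free of its bridge. C1-C6 breaks and C7-C6 breaks. C1-C8 rises to a double bond, C3-C7 rises to a double bond, and C8-C3 drops to a single bond.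

The comparison is of electronic energies in the gas phase; reaction energies are differences between the separate, relaxed molecules of the two sides; one set of geometries, optimised at B3LYP-D3(BJ)/def2-SVP, serves both levels.

At B3LYP-D3(BJ)/def2-SVP this step's reaction energy is 15.8 kcal/mol; at ωB97M-V/def2-TZVP it is 11.2 kcal/mol; that is a shift of -4.6 kcal/mol.

Within the class, over 454 counted steps, the median shift is -4.6 kcal/mol, with eight of ten between -6.5 kcal/mol and -3.4 kcal/mol; among those counted, this step lies inside that span.

As to a further step of the class, the reaction energy at ωB97M-V/def2-TZVP is estimated as the one at B3LYP-D3(BJ)/def2-SVP less 4.6 kcal/mol, with a margin of 1.9 kcal/mol (how far that span reaches from its median); the margin tells how well the one level can stand in for the other in this class, not how accurate either is.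

Worked on this step, 15.8 kcal/mol less 4.6 kcal/mol makes 11.2 kcal/mol: the value at ωB97M-V/def2-TZVP, to the tenth.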